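`F[C:8]([CH2:5][CH2:9][CH:3]=[CH2:7])=[CH2:6]`

C7-C6 forms and C9-C5 breaks. Those are the two sigma events, and I start from them. The molecule is `F[C:8]([CH2:5][CH2:9][CH:3]=[CH2:7])=[CH2:6]`. I trace the chain: C6 is a terminal methylene doubly bonded to C8, and C8 bears the fluorine. C8 is tied to C5, C5 to C9, C9 to C3, and C3 is doubly bonded to the terminal C7. Six carbons in a row, a double bond at each end, a single bond in the middle.

Now I move the bonds. The two chain ends C7 and C6 join. The central link C9-C5 is lost. C5-C8 rises to a double bond while C8-C6 drops to a single bond. On the other arm, C3-C9 rises to a double bond and C7-C3 drops to a single bond. I write the result: `F[C:8](=[CH2:5])[CH2:6][CH2:7][CH:3]=[CH2:9]`. I strip the labels and read it again. It is the same compound as the one I began with, with the fluorine still on C8. Only the carbon labels have changed places.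

At the saddle point the six reacting atoms form a ring, and its shape is a chair.

What is open now? How high is the barrier of this step? How does that number move when the level changes while the geometries stay those already optimised?

I fix the convention before I take any energy: the level is B3LYP-D3(BJ)/def2-SVP in the gas phase and the energies are given in electronic energy, unless something else is named; a barrier is counted from the reactant at its lowest located minimum.

For the climb, the calculation gives a barrier in electronic energy above the reactant at its lowest located minimum at B3LYP-D3(BJ)/def2-SVP in the gas phase that comes to 33.4 kcal/mol. I go on through the other levels, one by one. Next the calculation gives a barrier in electronic energy above the reactant at its lowest located minimum at M06-2X/6-311+G(d,p)//B3LYP-D3(BJ)/def2-SVP in the gas phase that comes to 35.9 kcal/mol. Then it gives a barrier in electronic energy above the reactant at its lowest located minimum at ωB97M-V/def2-TZVP//B3LYP-D3(BJ)/def2-SVP in the gas phase that comes to 38.4 kcal/mol. After that it gives a barrier in electronic energy above the reactant at its lowest located minimum at ωB97X-D/def2-SVP//B3LYP-D3(BJ)/def2-SVP in the gas phase that comes to 38.9 kcal/mol.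

Now the reaction energies. At the geometry's own level the calculation gives a reaction energy of 0.0 kcal/mol in electronic energy between the separate, relaxed molecules of the two sides at B3LYP-D3(BJ)/def2-SVP in the gas phase.

Now the shifts, in the same order of levels. By the calculation, set against B3LYP-D3(BJ)/def2-SVP, M06-2X/6-311+G(d,p)//B3LYP-D3(BJ)/def2-SVP raises the barrier, counted from the reactant at its lowest located minimum, by 2.5 kcal/mol, both in electronic energy in the gas phase. By the same calculation, set against B3LYP-D3(BJ)/def2-SVP, ωB97M-V/def2-TZVP//B3LYP-D3(BJ)/def2-SVP raises the barrier, counted from the reactant at its lowest located minimum, by 5.0 kcal/mol, both in electronic energy in the gas phase. And again by the calculation, set against B3LYP-D3(BJ)/def2-SVP, ωB97X-D/def2-SVP//B3LYP-D3(BJ)/def2-SVP raises the barrier, counted from the reactant at its lowest located minimum, by 5.5 kcal/mol, both in electronic energy in the gas phase.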